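Look at what is drawn before you think about anything else. The diazo compound `CC[C:4](C)=[N+:1]=[N-:6]` has a methyl and an ethyl group on C4, and its chain of atoms runs from C4 through N1 to N6, which bears no substituent. The alkyne `FC(F)C[C:3]#[CH:7]` has a difluoroethyl group on C3 and a bare hydrogen on C7. What can these two molecules do?

The two ends of the diazo unit, C4 and N6, have to close onto the two carbons of the triple bond, and you can pair them in two ways. One path, called substituted carbon at nitrogen, forms C4-C7 and N6-C3: `CC[C:4](C)=[N+:1]=[N-:6].FC(F)C[C:3]#[CH:7]>>CC[C@@:4]1(C)[N:1]=[N:6][C:3](CC(F)F)=[CH:7]1`. The rival path, called substituted carbon at carbon, forms C4-C3 and N6-C7: `CC[C:4](C)=[N+:1]=[N-:6].FC(F)C[C:3]#[CH:7]>>CC[C@@:4]1(C)[N:1]=[N:6][CH:7]=[C:3]1CC(F)F`. Two bonds form on each path. Each product, `CC[C@:4]1(C)[CH:7]=[C:3](CC(F)F)[N:6]=[N:1]1` on one side and `CC[C@@:4]1(C)[N:1]=[N:6][CH:7]=[C:3]1CC(F)F` on the other, is a five-membered ring holding both nitrogens, and C4 sits in that ring with its methyl and ethyl groups still on it. On both paths C4-N1 drops to a single bond, and C3-C7 drops from a triple to a double bond. The fork is one question: which alkyne carbon meets C4, the one with the chain or the one with the hydrogen?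

What would you expect from the structures alone? A blind forecaster reasoned along two lines. The forecaster thought that the methyl and ethyl groups on C4 would press against the difluoroethyl chain if C4 met C3. The forecaster reasoned that the bare C7 would give those groups room, and that the slim N6 could take C3. Electronically, the forecaster judged that the difluoroethyl group would polarise the triple bond only weakly. The forecaster argued that the bias would come from the diazo unit, with C4 as its nucleophilic end. C7 should be the alkyne carbon that best accepts electron density from that end. The forecaster judged that the two effects would point the same way. The forecaster expected that the substituted carbon at nitrogen path would have the lower barrier, and it guessed a definite size for the gap.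

Now to the calculation: what follows is electronic energy at ωB97M-V/def2-TZVP on geometries from B3LYP-D3(BJ)/def2-SVP in the gas phase, with each barrier counted from the separated molecules, wherever nothing else is named. On the direction of the pair, the blind forecast that the substituted carbon at nitrogen path would have the lower barrier holds: the barrier in electronic energy above the separated molecules at ωB97M-V/def2-TZVP//B3LYP-D3(BJ)/def2-SVP in the gas phase on the substituted carbon at carbon path, 12.5 kcal/mol, is higher than that on the substituted carbon at nitrogen path, 10.2 kcal/mol. The blind forecast of 3.0 kcal/mol for the gap by which the substituted carbon at nitrogen path would lie below the other, both barriers taken in electronic energy above the separated molecules at ωB97M-V/def2-TZVP//B3LYP-D3(BJ)/def2-SVP in the gas phase, came out 0.7 kcal/mol too large, which counts as a hit.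

Put as a single difference, the barrier in electronic energy above the separated molecules at ωB97M-V/def2-TZVP//B3LYP-D3(BJ)/def2-SVP in the gas phase of the substituted carbon at nitrogen path lies 2.3 kcal/mol below that of the substituted carbon at carbon path, and the substituted carbon at nitrogen path is favoured over the substituted carbon at carbon path, of the paths computed. At the level of the geometries, the barrier in electronic energy above the separated molecules at B3LYP-D3(BJ)/def2-SVP in the gas phase on the substituted carbon at nitrogen path, 7.0 kcal/mol, is lower than that on the substituted carbon at carbon path, 9.4 kcal/mol. And the products? The reaction energy in electronic energy between the separate, relaxed molecules of the two sides at ωB97M-V/def2-TZVP//B3LYP-D3(BJ)/def2-SVP in the gas phase on the substituted carbon at carbon path, -60.8 kcal/mol, is higher than that on the substituted carbon at nitrogen path, -61.9 kcal/mol.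

What do the two saddle points look like? For these you need one more convention: bond orders are Wiberg bond orders in the IAO basis and charges are IAO charges, at B3LYP-D3(BJ)/def2-SVP. In each saddle point the reacting atoms form a ring of five atoms, and the transition state is early in both paths. One optimised structure has C4-C7 at 2.23 Å and N6-C3 at 2.42 Å at the transition state of the substituted carbon at nitrogen path. Its rival has C4-C3 at 2.30 Å and N6-C7 at 2.29 Å at the transition state of the substituted carbon at carbon path.

Where does the charge sit? Start at the carbon end of the diazo unit: the charge on C4 at the transition state of the substituted carbon at carbon path, 0.02 e, and that at the transition state of the substituted carbon at nitrogen path, 0.04 e, are about the same. Then go to the nitrogen end: the charge on N6 at the transition state of the substituted carbon at carbon path, -0.10 e, is more positive than that at the transition state of the substituted carbon at nitrogen path, -0.15 e. Does the barrier go along with the charge on N6 at the transition state?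

In this pair the lower barrier in electronic energy above the separated molecules at ωB97M-V/def2-TZVP//B3LYP-D3(BJ)/def2-SVP in the gas phase goes with the more negative charge on N6 at the transition state.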